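`CC(C)(C)/[CH:6]=[CH:8]/[CH2:4][O:1][C:7](C)=[CH2:2]>>CC(C)(C)[C@H:6]([CH2:2][C:7](C)=[O:1])[CH:8]=[CH2:4]`

`CC(=O)/[CH:6]=[CH:8]/[CH2:4][O:1][C:7](C)=[CH2:2]>>CC(=O)[C@H:6]([CH2:2][C:7](C)=[O:1])[CH:8]=[CH2:4]`

Taken from left to right as drawn, the one reaction is a Claisen-type [3,3]-sigmatropic rearrangement of an allyl vinyl or allyl aryl ether, sulfide or amine and so is the other.

Same core in the tert-butyl member and the acetyl member: six labelled atoms, strung on the left-hand side as one open chain, C2, C7, O1, C4, C8, C6. Left-hand side, in each: an allyl vinyl ether. O1 links C7 to C4, C2 is the methylene end of the double bond C2-C7, and C8-C6 is the second double bond, with C4 attached at C8. Right-hand side, in each: a ketone with its carbonyl at C7-O1, and a vinyl group, C8-C4, at the end of the carbon chain.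

Bond changes, the same for both members. C2-C6 forms, a new bond between the two ends of the old chain. O1-C4 breaks. C7-O1 rises to a double bond, and so does C4-C8. C2-C7 drops to a single bond, and so does C8-C6.

The one changed group is the one on C6: tert-butyl in the tert-butyl member, acetyl in the acetyl member. On the left-hand side it sits directly on C6, an alkene carbon of C8-C6. On the right-hand side it is still directly on C6, now the carbon that carries the new bond C2-C6. So on both sides it is on an atom whose bonds change. The acetyl member's right-hand side thus has a second carbonyl group, its carbon bonded to C6.

Two reaction energies within 1.0 kcal/mol of each other are too close to call; otherwise the more negative one is named as the lower; neither kind of energy has structures of its own: structures and harmonic frequencies are those of B3LYP-D3(BJ)/def2-SVP; only the kind of energy changes; level and medium stay B3LYP-D3(BJ)/def2-SVP and the gas phase; both reaction energies are defined alike: the difference between the reactant and the product, each at its lowest located minimum, with the left-hand side subtracted; the zero-point-corrected energy of a molecule is its electronic energy together with what its harmonic vibrations hold at absolute zero.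

The tert-butyl member's reaction energy in electronic energy amounts to -16.4 kcal/mol, the acetyl member's to -18.4 kcal/mol; the acetyl member's reaction energy is the lower of the two, by 2.0 kcal/mol.

For the reaction energy in the zero-point-corrected energy the calculation returns -16.7 kcal/mol for the tert-butyl member and -18.9 kcal/mol for the acetyl member; the difference comes to 2.2 kcal/mol, and the lower value belongs to the acetyl member.

Subtracting the tert-butyl member's reaction energy from the acetyl member's gives the energy of a formal exchange: the acetyl member's reaction forwards, the tert-butyl member's backwards.

Between electronic energy and the zero-point-corrected energy the shifts in reaction energy are -0.3 kcal/mol for the tert-butyl member, -0.5 kcal/mol for the acetyl member; that takes the difference from -2.0 kcal/mol to -2.2 kcal/mol: a change of 0.2 kcal/mol.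

For this class the count runs over 1,477 pairs, which draw on 1,515 reactions: this change of the kind of energy shifts a reaction energy by 0.4 kcal/mol and the difference within a pair by 0.2 kcal/mol, median sizes; in eight pairs out of ten the difference changes by at most 0.4 kcal/mol; ranking is possible in electronic energy for 1,083 pairs: in the zero-point-corrected energy the ranking comes out the same in 1,047, opposite in none, too close to call in 36; that count includes this pair.

If the pair is a new one of this class, take the difference in the zero-point-corrected energy to be its value in electronic energy: within 0.4 kcal/mol of that value eight times out of ten; in 1,047 of the 1,083 ranked pairs the lower member stays the same; for a single reaction energy the median shift is 0.4 kcal/mol, two times the difference's 0.2 kcal/mol or more; whether the harmonic treatment is right in itself, these counts do not say.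

For this pair the rule is off by 0.2 kcal/mol, a miss within the 0.4 kcal/mol that covers eight pairs in ten; in electronic energy as in the zero-point-corrected energy, the lower reaction energy belongs to the acetyl member.

How often such an estimate holds was counted on some computed cases of the class; for further cases it may hold less often.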